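Start with what sits around the reacting atoms in `C/[N:1]=[CH:6]/[C:9](C)=[CH:7]/N`. N1 is an imine nitrogen that carries a methyl group and is double-bonded to C6, which bears a hydrogen. C6 is joined to C9, the carbon with the methyl branch, and C9 is double-bonded to C7. C7 holds a hydrogen and a free amino group. The chain therefore runs N1, C6, C9, C7, with its two double bonds separated by one single bond.

The product `C[N:1]1[CH:6]=[C:9](C)[CH:7]1N` keeps every atom and has a ring of four atoms. To get there, C7-N1 forms, joining the two ends of the chain. C9-C7 drops to a single bond, C9-C6 rises to a double bond, and C6-N1 drops to a single bond. C7 ends up bonded to two nitrogens, the ring nitrogen and the amino group. At the saddle point the reacting atoms form a ring of four atoms.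

That is all the drawings can tell a bench chemist. How high is the barrier for closing this chain? How far does the number depend on the level named beside it? Does the dispersion term matter for a molecule of this size?

A convention comes before any number: energies are given in electronic energy at B3LYP-D3(BJ)/def2-SVP in the gas phase, unless something else is named, and a barrier is counted from the minimum at the reactant end of the path. The saddle point and the minima on both sides were optimised at B3LYP-D3(BJ)/def2-SVP, and the other levels are single points on those structures.

For the ring closure, the barrier in electronic energy above the minimum at the reactant end of the path in the gas phase, always with the saddle point and the minima on both sides as optimised at B3LYP-D3(BJ)/def2-SVP, comes to 37.3 kcal/mol at B3LYP-D3(BJ)/def2-SVP, 37.5 kcal/mol at B3LYP/def2-SVP and 37.1 kcal/mol at ωB97M-V/def2-TZVP. The pair of levels to take up now differs only in the dispersion term: at B3LYP-D3(BJ)/def2-SVP, in electronic energy, the D3(BJ) dispersion term moves the barrier, counted from the minimum at the reactant end of the path, by 0.2 kcal/mol, which counts as about the same. The step then goes to the remaining level, where going from B3LYP-D3(BJ)/def2-SVP to ωB97M-V/def2-TZVP//B3LYP-D3(BJ)/def2-SVP, in electronic energy in the gas phase, moves the barrier, counted from the minimum at the reactant end of the path, by 0.3 kcal/mol, which counts as about the same.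

What about the energy of the product against the open chain? At the level of the geometry the calculation gives a reaction energy in electronic energy between the minima at the two ends of the path at B3LYP-D3(BJ)/def2-SVP in the gas phase that comes to 23.2 kcal/mol. With the dispersion term left out there is a reaction energy in electronic energy between the minima at the two ends of the path at B3LYP/def2-SVP//B3LYP-D3(BJ)/def2-SVP in the gas phase that comes to 23.5 kcal/mol. The remaining single points yield a reaction energy in electronic energy between the minima at the two ends of the path at ωB97M-V/def2-TZVP//B3LYP-D3(BJ)/def2-SVP in the gas phase that comes to 18.9 kcal/mol.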